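Here is what we have on the board: `c1c[n:5]c2n(c1)cc(n2)C(=O)NCc1cn(nn1)Cc1ccccc1F.C[CH2:2][Br:7]>>O=C(c1nc2n(ccc[n+:5]2[CH2:2]C)c1)NCc1nnn(Cc2ccccc2F)c1.[Br-:7]`. Let us look at the reacting atoms. N5 is a ring nitrogen with no substituent, flanked by a ring carbon bearing hydrogen and by the ring-fusion carbon, and that fusion carbon also carries the bridgehead nitrogen. C2 is a methylene carbon that bears a methyl group and Br7. The amide group sits on the five-membered ring.

What happens here is a substitution of halide by a pyridine-type nitrogen.

N5-C2 forms and C2-Br7 breaks. In the product N5 bears a formal positive charge and bromide stands as an anion.

What would one make of this from the structures alone? The forecaster reasoned that two neutral molecules would become an ion pair. It thought that only their mutual attraction would hold the separating charges. It expected the bridgehead nitrogen to donate into the ring and make N5 a good nucleophile. It expected the methyl group on C2 to make the attack somewhat harder. It assumed that joining two separate molecules would cost free energy on top of the electronic barrier. The forecaster expected C2-Br7 to be greatly stretched at the saddle point, since it thought that structure would need a lot of ionisation. It expected N5-C2 there to be fairly advanced but longer than its final value.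

Now we turn to the calculation. The two outer pictures give us C2-Br7 at 1.96 Å in the path's first minimum and N5-C2 at 1.48 Å at the end of the path. The optimised structure in between has lengths of 1.96 Å for N5-C2 and 2.57 Å for C2-Br7 at the saddle point. Around C2 the same structure has N5-C2-Br7 at 162° in the transition state.

The blind forecast of 2.03 Å for N5-C2 in the transition state turned out 0.07 Å too long. As for the bond to bromine, the guess of 2.58 Å for C2-Br7 turned out 0.01 Å too long.

How far has each bond changed? GFN2-xTB provided both the charges and the Wiberg bond orders. We find a bond order of 0.36 for N5-C2 at the transition state, beside a bond order of 0.48 for C2-Br7.

Which partner gives electrons? The substrate has given up charge at the saddle point, and the bromoethane has taken up charge at the transition state.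

How high is the climb?

Behind energies and coordinates stands OrbMol v2, which is a neural network potential.

The measure is gas-phase free energy (Grimme's treatment of low modes, 298 K, 1 atm), from the isolated molecules, unless noted. For this step we arrive at a barrier that comes to 42.1 kcal/mol. The blind forecast of 32.0 kcal/mol for the barrier ended up 10.1 kcal/mol too low. The path began from a single starting conformer. The potential imitates ωB97M-V with def2-TZVPD.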